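The ethyl member: `CC[C@]1(C(=O)OC)C[C@H:9]2[CH:6]=[CH:8][C@@H:7]1[C:3](=O)[O:2]2>>O=[C:3]=[O:2].CC[C@]1(C(=O)OC)C[CH:9]=[CH:6][CH:8]=[CH:7]1`. The acetamido member: `COC(=O)[C@@]1(NC(C)=O)C[C@H:9]2[CH:6]=[CH:8][C@@H:7]1[C:3](=O)[O:2]2>>O=[C:3]=[O:2].COC(=O)[C@@]1(NC(C)=O)C[CH:9]=[CH:6][CH:8]=[CH:7]1`.

One class holds both reactions shown: taken from left to right as drawn, either one is a retro-Diels-Alder loss of carbon dioxide from the bicyclic adduct of a 2-pyrone and an alkene.

Same in both: the left-hand side is one bridged bicyclic lactone, and the right-hand side is two molecules, carbon dioxide and a six-membered carbocycle with two ring double bonds. In the lactone, C7 and C9 are the bridgeheads. Three two-atom bridges link them: C8 and C6 with their double bond; C3 and O2 of the lactone; and a methylene plus an unlabelled quaternary ring carbon, with the methylene on C9 and the quaternary carbon on C7. Two bonds are gone on the right-hand side, C7-C3 and C9-O2. C3, O2 and the carbonyl oxygen make up the carbon dioxide, and O2-C3 rises to a double bond. In the carbocycle, C7-C8 rises to a double bond, C6-C9 rises to a double bond, and C8-C6 drops to a single bond.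

The one changed group stands on the quaternary carbon, beside the methyl ester group: an ethyl group in the ethyl member, and an acetamido group, bound through its nitrogen, in the acetamido member. On the left-hand side, that carbon is bonded to C7, which puts the group next to an atom whose bonds change, and the methylene lies between that carbon and C9. On the right-hand side, the group stands on the same ring carbon, again next to C7 and one methylene away from C9.

The same structures, those optimised in the gas phase, are used in both media; for both members the reaction energy is taken between the separate, relaxed molecules of the two sides, right-hand side less left-hand side; the level B3LYP-D3(BJ)/def2-SVP and electronic energy are common to the four reaction energies; which member has the lower, that is the more negative, reaction energy is said only for differences above 1.0 kcal/mol.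

In the gas phase, -1.6 kcal/mol is computed as the reaction energy of the ethyl member, -2.4 kcal/mol as that of the acetamido member; with a difference of 0.8 kcal/mol no lower member is named.

The ethyl member has a reaction energy of 0.1 kcal/mol in a conductor-like polarizable continuum model of toluene, the acetamido member one of -1.4 kcal/mol, so that the acetamido member lies 1.5 kcal/mol lower.

The difference, the acetamido member's reaction energy less the ethyl member's, is itself a reaction energy: that of a formal exchange, the acetamido member's reaction run forwards and the ethyl member's run backwards.

The ethyl member's reaction energy shifts by +1.7 kcal/mol between the gas phase and the conductor-like model of toluene; the acetamido member's shifts by +1.0 kcal/mol; the difference was -0.8 kcal/mol and becomes -1.5 kcal/mol: a change of 0.7 kcal/mol.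

From 109 reactions of this class 107 pairs were formed and counted: this change of medium shifts a reaction energy by 1.9 kcal/mol and the difference within a pair by 0.3 kcal/mol, median sizes; in eight pairs out of ten the difference changes by at most 0.5 kcal/mol; for the 50 pairs that can be ranked in the gas phase, the ranking in the conductor-like model of toluene is the same in 45, reversed in none and too close to call in 5; this pair was itself counted for the class.

Looking ahead to the next pair of this class, estimate the difference in the conductor-like model of toluene by the one in the gas phase; eight times out of ten the two lie within 0.5 kcal/mol; the lower member stays the lower in 45 of 50 pairs that can be ranked; one reaction energy alone shifts by 1.9 kcal/mol in the median, at least double the 0.3 kcal/mol of a difference; agreement between the two settings is counted; the accuracy of the continuum model is a separate matter.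

This pair's own difference changes by 0.7 kcal/mol between the two settings, outside the rule's 0.5 kcal/mol; and a ranking is possible in the conductor-like model of toluene (the acetamido member lower) but not in the gas phase.

How often such an estimate holds was counted on some computed cases of the class; for further cases it may hold less often.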